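The forecaster had the drawn structures, the list of bonds that change, and the method to be used. It had no energy, no distance and no charge from any calculation.

What can be read off the drawing is this. The starting material `C[C@@H:6]1[N:8](O)[C:7](=O)[C@H:9]1N` is a ring of four atoms: C6, N8, C7 and C9. C6 carries a methyl group, N8 a hydroxyl group, C7 the carbonyl oxygen, and C9 an amino group. The products are the enamine `C/[CH:6]=[CH:9]/N` and the small cumulated fragment `O=[C:7]=[N:8]O`. To get there, C9-C7 breaks and C6-N8 breaks. C9-C6 rises to a double bond, and N8-C7 rises to a double bond. Nothing new is joined between the two halves, so the ring simply comes apart into two pieces, and the four reacting atoms are the four ring atoms.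

The forecaster reasoned that the substituents would decide which of the two ring bonds gives way more readily. It thought that the lone pair of the amino group could support C9 as C9-C7 loosens, and that the ring nitrogen could help by feeding its own lone pair toward C7. It expected C9-C7 to be the strongly stretched bond at the transition state, and it expected C6-N8 to be lengthened to a lesser degree. The forecaster judged that the methyl group on C6 should count for little. On the barrier, the forecaster argued that two single bonds have to be given up, so the cost should stay high. It also thought that the amino and hydroxyl groups would soften that cost. On the position along the path, it guessed a central transition state, since it pictured the second bond as still holding.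

Now the geometry from the calculation. In the starting ring it gives C9-C7 at 1.56 Å at the reactant end of the path and C6-N8 at 1.47 Å. The saddle point shows C9-C7 at 1.76 Å and C6-N8 at 2.49 Å at the transition state, and it has a single imaginary frequency of 250i cm-1. Within that vibration, C9-C7 makes up 98% of the stretching of the two breaking bonds in the imaginary mode.

Distances alone do not say how much bonding is left, so a word on the bookkeeping: by bond order is meant the Wiberg bond order in the IAO basis, by charge the IAO charge, at B3LYP-D3(BJ)/def2-SVP. On that count, the bond order of C9-C7 at the transition state, 0.56, is larger than that of C6-N8, 0.17. Expressed as progress, C6-N8 has made 82% of its change in bond order at the transition state, while C9-C7 has made 36% of its change in bond order. The two bonds inside the fragments appear as C9-C6 with a bond order of 1.26 and N8-C7 with a bond order of 1.40. As for the sequence, along the path C9-C7 lags behind C6-N8, and along the path the bonds change in one stage. The calculation also gives a synchronicity of 0.61 at the transition state.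

The charges tell where the electrons go. The calculation gives N8 with a charge of -0.06 e at the reactant end of the path and C9 with a charge of -0.05 e. At the saddle point it gives N8 with a charge of -0.25 e at the transition state and C9 with a charge of -0.01 e.

What remains is the cost of getting over. For the energies, the level is M06-2X/def2-TZVP//B3LYP-D3(BJ)/def2-SVP in the gas phase and the energies are given in electronic energy, unless something else is named; a barrier is counted from the minimum at the reactant end of the path. The calculation gives a 44.4 kcal/mol barrier in electronic energy above the minimum at the reactant end of the path at M06-2X/def2-TZVP//B3LYP-D3(BJ)/def2-SVP in the gas phase. Across the methods, the same saddle point gives a barrier in electronic energy above the minimum at the reactant end of the path in the gas phase of 42.3 kcal/mol at B3LYP-D3(BJ)/def2-SVP, 45.0 kcal/mol at ωB97M-V/def2-TZVP and 44.4 kcal/mol at M06-2X/def2-TZVP. The far side of the path is described by a reaction energy of 19.0 kcal/mol in electronic energy between the minima at the two ends of the path at M06-2X/def2-TZVP//B3LYP-D3(BJ)/def2-SVP in the gas phase.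

That leaves the four guesses, one at a time. On the bond next to the amino group: the blind forecast of 2.25 Å for C9-C7 at the transition state came out 0.49 Å too long. On the bond between the methyl-bearing carbon and the ring nitrogen: the forecast of 1.85 Å for C6-N8 came out 0.64 Å too short. On the height of the climb: the blind forecast of 36.0 kcal/mol for the barrier in electronic energy above the minimum at the reactant end of the path at M06-2X/def2-TZVP//B3LYP-D3(BJ)/def2-SVP in the gas phase came out 8.4 kcal/mol too low. On the place of the saddle point along the path: the blind forecast that the transition state would be central holds: this is a central transition state.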